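What do the drawn structures alone tell us? In `COC(=O)O[C:3]#[C:2][CH2:8][O:1][CH:4]=[CH2:7]` the alkyne carbon C3 bears the oxygen of a methyl carbonate group, its partner C2 is joined to the methylene C8, and C8 hangs on the ether oxygen O1, which carries the vinyl unit of C4 and C7. In `COC(=O)O[C:3]([CH2:7][CH:4]=[O:1])=[C:2]=[CH2:8]` C7 is bonded to C3, O1 has become the oxygen of an aldehyde at C4, and C2 is the middle carbon of an allene that ends in C8. So C7-C3 forms and O1-C8 breaks, and the reacting atoms make a ring of six atoms at the transition state.

How high would one put the climb with nothing but these drawings? The forecaster reasoned that the carbonate oxygen on C3 should polarise the triple bond and help the new bond, and that the carbonate carbonyl should temper this help. It therefore expected a barrier slightly under that of a plain propargyl case. For the energy of reaction, the forecaster argued that turning a vinyl ether into a carbonyl should pay well, while turning an alkyne into an allene should cost something. The step was expected to be clearly exothermic, though less so than an aliphatic relative.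

Before any number, what does it refer to? Here barriers are counted from the reactant at its lowest located minimum; unless something else is named they are given in electronic energy, in the gas phase, at ωB97M-V/def2-TZVP//B3LYP-D3(BJ)/def2-SVP. For this saddle point the calculation finds a 26.9 kcal/mol barrier in electronic energy above the reactant at its lowest located minimum at ωB97M-V/def2-TZVP//B3LYP-D3(BJ)/def2-SVP in the gas phase. The blind forecast of 29.0 kcal/mol for the barrier in electronic energy above the reactant at its lowest located minimum at ωB97M-V/def2-TZVP//B3LYP-D3(BJ)/def2-SVP in the gas phase came out 2.1 kcal/mol too high. On the two sides of the equation, the blind forecast of -16.0 kcal/mol for the reaction energy in electronic energy between the separate, relaxed molecules of the two sides at ωB97M-V/def2-TZVP//B3LYP-D3(BJ)/def2-SVP in the gas phase came out 14.6 kcal/mol too high.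

What becomes of the number when the kind of energy is changed? Adding the vibrations at rest, going from electronic energy to electronic energy with zero-point energy at B3LYP-D3(BJ)/def2-SVP in the gas phase lowers the barrier, counted from the reactant at its lowest located minimum, by 1.2 kcal/mol. With the thermal terms included, going from electronic energy to enthalpy at B3LYP-D3(BJ)/def2-SVP in the gas phase lowers the barrier, counted from the reactant at its lowest located minimum, by 1.8 kcal/mol. The free energy of activation is the free energy of the saddle point minus that of the reactant, thermal and entropic terms included. In that kind the same climb appears as a 27.2 kcal/mol barrier in free energy (harmonic, 1 atm) above the reactant at its lowest located minimum at ωB97M-V/def2-TZVP//B3LYP-D3(BJ)/def2-SVP in the gas phase. With the soft vibrations handled otherwise, the result is a 26.6 kcal/mol barrier in free energy (low modes after Grimme, 1 atm) above the reactant at its lowest located minimum at ωB97M-V/def2-TZVP//B3LYP-D3(BJ)/def2-SVP in the gas phase. Changing the standard state leaves a 26.6 kcal/mol barrier in free energy (low modes after Grimme, 1 M) above the reactant at its lowest located minimum at ωB97M-V/def2-TZVP//B3LYP-D3(BJ)/def2-SVP in the gas phase.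

And what do other levels say on the same geometries? Side by side, with the saddle point and the minima on both sides kept as optimised at B3LYP-D3(BJ)/def2-SVP, the barrier in electronic energy above the reactant at its lowest located minimum in the gas phase comes to 23.9 kcal/mol at B3LYP-D3(BJ)/def2-SVP, 26.8 kcal/mol at M06-2X/6-31G(d), 27.7 kcal/mol at ωB97X-D/def2-SVP and 26.9 kcal/mol at ωB97M-V/def2-TZVP. Against the geometry's own level, going from B3LYP-D3(BJ)/def2-SVP to M06-2X/6-31G(d)//B3LYP-D3(BJ)/def2-SVP, in electronic energy in the gas phase, raises the barrier, counted from the reactant at its lowest located minimum, by 2.9 kcal/mol. Likewise, going from B3LYP-D3(BJ)/def2-SVP to ωB97X-D/def2-SVP//B3LYP-D3(BJ)/def2-SVP, in electronic energy in the gas phase, raises the barrier, counted from the reactant at its lowest located minimum, by 3.8 kcal/mol.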